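The furan `CO[c:8]1[cH:6][cH:2][cH:5]o1` carries a methoxy group on C8, the ring carbon beside the ring oxygen, and `CS[c:8]1[cH:6][cH:2][cH:5]o1` carries a methylthio group in the same place; the partner in both reactions is `C/[CH:7]=[CH:4]\C#N`, with a methyl group on C7 and a cyano group on C4. Two bonds form, C8-C7 and C5-C4, while C6-C2 rises to a double bond and C8-C6, C2-C5 and C7-C4 drop to single bonds. The group that varies sits directly on C8, an atom that gains a bond, and the atom attached to C8 is oxygen in one member and sulfur in the other.

From these structures the forecaster reasoned that the furan would act as the electron-rich diene and the nitrile as the electron-poor dienophile. The barrier was thought to depend mainly on how well the diene could push electron density toward the dienophile. The oxygen lone pair should overlap well with the furan pi system and should raise its occupied orbital energy. The sulfur lone pair should overlap less well, and its push would be weaker. Sulfur's polarizability and its contact with the dienophile might compensate in part, but the forecaster judged that orbital matching would still decide the barrier. The forecaster expected the methoxy member to have the lower barrier, and it guessed a size for the gap.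

What follows is electronic energy at ωB97M-V/def2-TZVP on geometries from B3LYP-D3(BJ)/def2-SVP in the gas phase wherever nothing else is named, with each barrier counted from the separated molecules. As to the order of the two computed barriers, the blind forecast that the methoxy member would have the lower barrier holds: the barrier in electronic energy above the separated molecules at ωB97M-V/def2-TZVP//B3LYP-D3(BJ)/def2-SVP in the gas phase for the methoxy member, 22.9 kcal/mol, is lower than that for the methylthio member, 24.5 kcal/mol. In the calculation, with sulfur in place of oxygen on C8, the barrier in electronic energy above the separated molecules at ωB97M-V/def2-TZVP//B3LYP-D3(BJ)/def2-SVP in the gas phase of the methylthio member lies 1.6 kcal/mol above that of the methoxy member. The blind forecast of 1.5 kcal/mol for the gap by which the methoxy member would lie below the other, both barriers taken in electronic energy above the separated molecules at ωB97M-V/def2-TZVP//B3LYP-D3(BJ)/def2-SVP in the gas phase, came out 0.1 kcal/mol too small, which counts as a hit.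

In both members the transition state is exo, and the reacting atoms form a ring of six atoms. The bond orders are of Wiberg's kind, in the IAO basis and the charges are IAO charges, at B3LYP-D3(BJ)/def2-SVP. C8-C7 is the new bond at the carbon that bears the group, and C5-C4 is the new bond at the opposite end of the furan. At the transition state of the methoxy member, C8-C7 and C5-C4 are about equally far along, and at the transition state of the methylthio member, C8-C7 and C5-C4 are about equally far along. The transition state is central in both members. Across the pair, the two members are about the same in the share of its change in bond order that C8-C7 has made, the share of its change in bond order that C5-C4 has made, the charge on C5, the charge on C7 and the charge on C4, all at the transition state. At C8 itself, the carbon bearing the group, the charge on C8 at the transition state of the methylthio member, 0.07 e, is more negative than that at the transition state of the methoxy member, 0.37 e. Where the step ends, the reaction energy in electronic energy between the separate, relaxed molecules of the two sides at ωB97M-V/def2-TZVP//B3LYP-D3(BJ)/def2-SVP in the gas phase for the methylthio member, -11.8 kcal/mol, is higher than that for the methoxy member, -14.8 kcal/mol. The barrier in electronic energy above the separated molecules at B3LYP-D3(BJ)/def2-SVP in the gas phase for the methoxy member, 19.6 kcal/mol, is lower than that for the methylthio member, 20.9 kcal/mol.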